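The cyclopropyl member: `CCC[CH2:4][OH:8].C1CC1[N:1]=[CH2:6]>>CCC[CH:4]=[O:8].C1CC1[NH:1][CH3:6]`

The cyanomethyl member: `CCC[CH2:4][OH:8].N#CC[N:1]=[CH2:6]>>CCC[CH:4]=[O:8].N#CC[NH:1][CH3:6]`

Read from left to right, both reactions drawn here are of one class: each is an uncatalysed transfer of two hydrogens from an alcohol to an imine.

Same in both members: the alcohol partner is butanol, a straight four-carbon chain with O8 on its end carbon C4, H4 on C4 and H8 on O8. The imine partner has a double bond between N1 and its methylene end C6. The bond changes are also shared. H4-C4 breaks and H4-C6 forms, which takes H4 from the alcohol carbon to the imine carbon. O8-H8 breaks and H8-N1 forms, which takes the hydroxyl hydrogen to the imine nitrogen. C4-O8 rises to a double bond and C6-N1 drops to a single bond.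

The one changed group sits directly on N1, an atom that gains a bond to the former H8. The cyclopropyl member has a three-membered carbon ring there, joined to N1 through one ring carbon. The cyanomethyl member has a methylene carbon there, and that carbon carries the cyano group, which puts the cyano carbon two bonds from N1.

Both members give butanal, with C4 and O8 as its carbonyl. The other product is a secondary amine: N1 carries the former H8, a methyl group built on C6, and the group that was varied.

The kind of energy and the level stay the same throughout: electronic energy, at B3LYP-D3(BJ)/def2-SVP; each structure is the one optimised in the gas phase, with the solvent model added by a single-point calculation; at 1.0 kcal/mol or less a gap counts as too close to call; the zero of both barriers is the separated molecules.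

The cyclopropyl member's barrier stands at 19.2 kcal/mol and the cyanomethyl member's at 17.2 kcal/mol in the gas phase, a gap of 2.0 kcal/mol with the cyanomethyl member as the lower.

In a conductor-like polarizable continuum model of toluene the barrier is 20.1 kcal/mol for the cyclopropyl member and 18.4 kcal/mol for the cyanomethyl member; the gap is 1.7 kcal/mol, and the lower barrier is the cyanomethyl member's.

Between the gas phase and the conductor-like model of toluene the two barriers move by +0.9 kcal/mol (the cyclopropyl member) and +1.2 kcal/mol (the cyanomethyl member); with its sign, as the cyanomethyl member's barrier less the cyclopropyl member's, the gap reads -2.0 kcal/mol and then -1.7 kcal/mol: a move of 0.3 kcal/mol.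

For the 192 pairs counted in this class, which 189 reactions make up, the same change of medium moves a barrier by 0.8 kcal/mol in the median and a pair's gap by 0.2 kcal/mol, sizes without sign; eight of ten gaps move by 0.4 kcal/mol or less; the order that is called in the gas phase, in 103 pairs, stands in the conductor-like model of toluene in 88, is turned round in none and is too close to call in 15; this pair is among those counted.

Should a further pair of this class come up, the gap in the conductor-like model of toluene is estimated as the gap in the gas phase, plus or minus 0.4 kcal/mol in eight cases of ten; a barrier by itself moves by 0.8 kcal/mol in the median, at least twice as far as a gap (0.2 kcal/mol); these numbers leave aside how near the continuum model comes to the truth.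

For this pair the gap's move is 0.3 kcal/mol: within the 0.4 kcal/mol that covers eight cases of ten; the cyanomethyl member has the lower barrier in the gas phase and in the conductor-like model of toluene alike: the order holds.

How often such an estimate holds was counted on some computed cases of the class; for further cases it may hold less often.

Outside that comparison, on the same geometries, the more reliable ωB97M-V/def2-TZVP gives gas-phase barriers of 29.6 kcal/mol for the cyclopropyl member and 27.6 kcal/mol for the cyanomethyl member.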